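`C[C@@H:4]1[CH:1]=[C:8](Cl)[CH2:5][C:9]1=[O:3]`

Which bonds have to be made and broken between C4, C5 and C9? Read them off the reaction as drawn: `C[C@@H:4]1[CH:1]=[C:8](Cl)[CH2:5][C:9]1=[O:3]>>C/[CH:4]=[CH:1]\[C:8](Cl)=[CH2:5].[C-:9]#[O+:3]`. The step drawn here, read from left to right, is a cheletropic loss of carbon monoxide from a cyclic ketone to a diene. On the left you have one molecule, `C[C@@H:4]1[CH:1]=[C:8](Cl)[CH2:5][C:9]1=[O:3]`, a five-membered ring with a ketone group. What stands on the right? Two molecules: the open-chain diene `[CH2:5]=[C:8](Cl)/[CH:1]=[CH:4]\C` and carbon monoxide, `[C-:9]#[O+:3]`. C4-C9 and C5-C9 break, and no new bond joins atoms that were apart. On the right C9 is bonded to O3 alone, and C9-O3, a double bond in the ketone, is drawn as a triple bond, with a formal minus charge on C9 and a formal plus charge on O3. What happens in the chain that remains? C4-C1 rises to a double bond, C8-C5 rises to a double bond, and C1-C8 drops to a single bond. What sits on these atoms? C4 carries a methyl group and a hydrogen and is a stereocentre in the ring; in the diene it is a carbon of a cis double bond, with the methyl group and C8 on the same side. C8 carries the chlorine, C1 carries one hydrogen, and C5 is a methylene group in the ring and a methylene end in the diene. The comparison is of electronic energies in the gas phase; by reaction energy is meant the difference between the separate, relaxed molecules of the two sides; the geometries come from B3LYP-D3(BJ)/def2-SVP and stay the same at both levels. The reaction energy of this step is 30.3 kcal/mol at B3LYP-D3(BJ)/def2-SVP, 24.8 kcal/mol at B3LYP-D3(BJ)/def2-TZVP: a shift of -5.5 kcal/mol. Over 454 counted steps of this class, the shift has a median of -6.3 kcal/mol, eight of ten from -6.9 kcal/mol to -5.6 kcal/mol; this step is among those counted and lies over that span. On a further step of the class, its reaction energy at B3LYP-D3(BJ)/def2-SVP less 6.3 kcal/mol stands for the one at B3LYP-D3(BJ)/def2-TZVP, usually to within 0.7 kcal/mol (how far the span above reaches from its median); such a margin covers the move from one level to the other and says nothing of the error left at the second. Applied to this step, the rule turns 30.3 kcal/mol into 24.0 kcal/mol (less 6.3 kcal/mol); at B3LYP-D3(BJ)/def2-TZVP the calculation gives 24.8 kcal/mol, 0.8 kcal/mol away, outside the margin.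

How often such an estimate holds was counted on some computed cases of the class; for further cases it may hold less often.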